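Picture what the forecaster had on the desk: the two drawn structures, the list of bonds that change, and the question. What was missing? Every number of the calculation. So let us read the same drawings ourselves.

The reactant is `C/[CH:8]=[C:9](\C)[C:4](=O)[CH:5]=O` and the product is `C[C@@H:8]1[C:4](=O)[C@@:9]1(C)[CH:5]=O`. In the reactant C4 is a ketone carbon bonded to the aldehyde carbon C5 and to the alkene carbon C9, and C9 is double-bonded to C8. In the product C4, C8 and C9 make up a three-membered ring, and the formyl carbon C5 stands on C9. What has to change between the two drawings? C4-C8 forms. C9-C5 forms. C4-C5 breaks. The four reacting atoms form a ring of four at the transition state.

Now the forecast. The forecaster reasoned that a three-membered ring holding a carbonyl carbon should place the product above the reactant. It reasoned that the transition state would therefore look like the product, and that both forming bonds would be short there. The forecaster judged that the migrating acyl group and the two methyl groups would give some stabilisation, but it thought this would weigh little against giving up the conjugated enedione and the bond between the two carbonyl carbons. The forecaster expected no help from any surroundings for charge separation. It expected C4-C8 to be the shorter of the two forming bonds, and it expected C9-C5 to be somewhat longer.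

What does the saddle point look like? The calculation gives 1.63 Å for C4-C8 and 2.26 Å for C9-C5 and 1.80 Å for C4-C5 at the transition state. Lengths are one reading of that picture, and bond orders are another; here bond orders are Wiberg bond orders in the IAO basis and charges are IAO charges, at B3LYP-D3(BJ)/def2-SVP on the data set's geometries. On how far each has changed: C4-C8 stands at 71% of its change in bond order at the transition state, and C9-C5 stands at 24% of its change in bond order. For the breaking bond, C4-C5 stands at 49% of its change in bond order. The former double bond appears as C9-C8 with a bond order of 1.08. For the three bonds as a group, on average the three forming and breaking bonds stand at 48% of their change in bond order.

How high is the saddle point? A word on conventions comes before any energy: barriers are counted from the reactant as the data set optimised it on its own; unless something else is named they are given in electronic energy, in the gas phase, at B3LYP-D3/TZVP. The energies are the RGD1 data set's own, at B3LYP-D3/TZVP; the set assigned the saddle point to this reaction with a trained classifier and reports no path followed from it at a DFT level; bond orders and charges are ours, at B3LYP-D3(BJ)/def2-SVP on the data set's geometries. The calculation gives an 82.9 kcal/mol barrier in electronic energy at B3LYP-D3/TZVP in the gas phase (above the reactant as the data set optimised it on its own). For the two sides it gives a reaction energy in electronic energy at B3LYP-D3/TZVP in the gas phase (between the molecules of the two sides, each as the data set optimised it on its own) that comes to 19.0 kcal/mol. For the way back you then have a reverse barrier of 63.9 kcal/mol in electronic energy at B3LYP-D3/TZVP in the gas phase (above the product as the data set optimised it on its own).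

Now go through the forecast item by item. On the barrier: the blind forecast of 55.0 kcal/mol for the barrier in electronic energy at B3LYP-D3/TZVP in the gas phase (above the reactant as the data set optimised it on its own) lies 27.9 kcal/mol under the calculated value. On the position of the transition state: the blind forecast that the transition state would be late does not hold: the saddle point is central. On the ring-closing bond: the blind forecast of 1.85 Å for C4-C8 at the transition state is 0.22 Å longer than the calculated value. On the bond to the formyl carbon: the forecast of 2.05 Å for C9-C5 is 0.21 Å shorter than the calculated value.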